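Which bonds are new and which are altered in the step drawn here, between which labelled atoms, and what stands at those atoms on each side?

In `Fc1c(F)c(F)c([N+:7]([CH-:1][CH:6]=[CH2:2])=[CH2:8])c(F)c1F>>Fc1c(F)c(F)c([N:7]2[CH:1]=[CH:6][CH2:2][CH2:8]2)c(F)c1F`, a pentafluorophenyl ring sits on N7, and the same nitrogen is double-bonded to C8, a methylene end, and single-bonded to C1. C1 carries one hydrogen and is bonded to C6, which carries one hydrogen and is double-bonded to C2, a second methylene end. The step drawn here, read from left to right, is a 1,5-electrocyclisation of a C-vinyl azomethine ylide.

The reactant `[CH2:2]=[CH:6][CH-:1][N+:7](=[CH2:8])c1c(F)c(F)c(F)c(F)c1F` is an open chain of five atoms, C8, N7, C1, C6 and C2, with the pentafluorophenyl ring as a branch on N7. It has a positive formal charge on N7 and a negative formal charge on C1. The product `Fc1c(F)c(F)c([N:7]2[CH:1]=[CH:6][CH2:2][CH2:8]2)c(F)c1F` has no formal charges and contains a five-membered ring made up of N7, C1, C6, C2 and C8.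

C8-C2 forms and joins the two methylene ends of the chain. It is the one new bond of the drawing, and no bond breaks as drawn. C1-C6 rises to a double bond. N7-C8 drops to a single bond, and C6-C2 drops to a single bond. In the product, C8 and C2 are neighbouring ring methylene groups, and C8 is bonded to N7. C1 and C6 each bear one hydrogen and form the double bond of the ring, with C1 bonded to N7. N7 is bonded to three atoms: C1, C8 and a carbon of the pentafluorophenyl ring, which has fluorine on each of its other five carbons.

The energies are electronic, in the gas phase; by reaction energy is meant the difference between the reactant and the product, each at its lowest located minimum; one set of geometries, optimised at B3LYP-D3(BJ)/def2-SVP, serves both levels. This step's reaction energy is -48.7 kcal/mol at M06-2X/def2-TZVP and -50.3 kcal/mol at ωB97M-V/def2-TZVP: a shift of -1.6 kcal/mol. For this class (124 counted steps), the shift has a median of -3.5 kcal/mol, eight of ten from -4.4 kcal/mol to -2.1 kcal/mol; among those counted, this step lies over that span. For a further step of this class, take 3.5 kcal/mol off its reaction energy at M06-2X/def2-TZVP to estimate the one at ωB97M-V/def2-TZVP, allowing 1.4 kcal/mol, as far as that span reaches from the median; that margin is on the change of level alone. Applied to this step, the rule turns -48.7 kcal/mol into -52.2 kcal/mol (less 3.5 kcal/mol), where ωB97M-V/def2-TZVP gives -50.3 kcal/mol; the two values lie 1.9 kcal/mol apart, outside the margin.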